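Student: How much does the barrier of this rearrangement depend on the level at which it is evaluated?

Start with the bonds. In `CCC[C:2]([O:4][CH2:6][CH:8]=[CH2:3])=[CH2:1]` one new bond, C1-C3, forms between the two methylene ends of the chain, and one bond, O4-C6, breaks. The rest is a shift of double bonds along the chain. C2-O4 rises to a double bond and C6-C8 rises to a double bond. C1-C2 drops to a single bond and C8-C3 drops to a single bond. What comes out is the ketone `CCC[C:2](=[O:4])[CH2:1][CH2:3][CH:8]=[CH2:6]`, with the propyl group still on C2 and a new terminal alkene at C8 and C6.

Count the atoms that take part: C1, C2, O4, C6, C8 and C3. At the saddle point these reacting atoms form a ring of six atoms, and the calculation finds it in a chair shape. The saddle point and the minima on both sides were optimised at B3LYP-D3(BJ)/def2-SVP in the gas phase; every other level named below is a single point on those structures.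

Now your question splits into two. By how much does each of the other levels shift the barrier? And how high is the barrier at each of them?

Before any energy, the convention: energies are given in electronic energy at B3LYP-D3(BJ)/def2-SVP in the gas phase, unless something else is named, and a barrier is counted from the reactant at its lowest located minimum.

The shifts come first, one functional after the other and, within each, one basis set after the other. For the first of the four, set against B3LYP-D3(BJ)/def2-SVP, PBE0-D3(BJ)/def2-SVP//B3LYP-D3(BJ)/def2-SVP raises the barrier, counted from the reactant at its lowest located minimum, by 2.4 kcal/mol, both in electronic energy in the gas phase. Next, set against B3LYP-D3(BJ)/def2-SVP, PBE0-D3(BJ)/def2-TZVP//B3LYP-D3(BJ)/def2-SVP raises the barrier, counted from the reactant at its lowest located minimum, by 1.5 kcal/mol, both in electronic energy in the gas phase. Turning to the other functional, set against B3LYP-D3(BJ)/def2-SVP, M06-2X/6-311+G(d,p)//B3LYP-D3(BJ)/def2-SVP raises the barrier, counted from the reactant at its lowest located minimum, by 4.8 kcal/mol, both in electronic energy in the gas phase. Finally, set against B3LYP-D3(BJ)/def2-SVP, M06-2X/def2-TZVP//B3LYP-D3(BJ)/def2-SVP raises the barrier, counted from the reactant at its lowest located minimum, by 5.7 kcal/mol, both in electronic energy in the gas phase.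

With the shifts in hand, the barriers themselves can be set side by side: keeping the structures of the saddle point and of the minima on both sides as B3LYP-D3(BJ)/def2-SVP gave them, the barrier in electronic energy above the reactant at its lowest located minimum in the gas phase is 27.0 kcal/mol at B3LYP-D3(BJ)/def2-SVP, 31.8 kcal/mol at M06-2X/6-311+G(d,p), 32.6 kcal/mol at M06-2X/def2-TZVP, 29.4 kcal/mol at PBE0-D3(BJ)/def2-SVP and 28.4 kcal/mol at PBE0-D3(BJ)/def2-TZVP.

How does the energy of the ketone stand against that of the starting ether? At the level of the geometries the computed answer is a reaction energy of -20.2 kcal/mol in electronic energy between the separate, relaxed molecules of the two sides at B3LYP-D3(BJ)/def2-SVP in the gas phase. The single points of the second functional yield a reaction energy of -21.7 kcal/mol in electronic energy between the separate, relaxed molecules of the two sides at PBE0-D3(BJ)/def2-SVP//B3LYP-D3(BJ)/def2-SVP in the gas phase and a reaction energy of -20.7 kcal/mol in electronic energy between the separate, relaxed molecules of the two sides at PBE0-D3(BJ)/def2-TZVP//B3LYP-D3(BJ)/def2-SVP in the gas phase. Those of the third yield a reaction energy of -19.4 kcal/mol in electronic energy between the separate, relaxed molecules of the two sides at M06-2X/6-311+G(d,p)//B3LYP-D3(BJ)/def2-SVP in the gas phase and a reaction energy of -18.2 kcal/mol in electronic energy between the separate, relaxed molecules of the two sides at M06-2X/def2-TZVP//B3LYP-D3(BJ)/def2-SVP in the gas phase.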